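`C/[N+:2]([CH2-:10])=[CH:3]/[C:9](C)=[O:7].CO[C:5]#[CH:1]>>CO[C:5]1=[CH:1][C@H:3]([C:9](C)=[O:7])[N:2](C)[CH2:10]1`

`CC/[CH:3]=[N+:2](/C)[CH2-:10].CO[C:5]#[CH:1]>>CC[C@@H:3]1[N:2](C)[CH2:10][C:5](OC)=[CH:1]1`

One class holds both reactions shown: taken from left to right as drawn, either one is a 1,3-dipolar cycloaddition of an azomethine ylide to an alkyne.

The acetyl member and the ethyl member have the same alkyne on the left-hand side, with a methoxy group on C5 and a hydrogen on C1. Each also has an azomethine ylide there, with the atoms C10, N2 and C3 in a row and a methyl group on N2. In this ylide N2 carries the formal positive charge, C10 carries the formal negative charge, and C3 is joined to N2 by a double bond. The right-hand side of each reaction is one neutral molecule with a ring of five atoms, running N2, C3, C1, C5, C10. Two bonds are new there: C3-C1 and C10-C5. C1-C5 is drawn triple on the left and double on the right. C3-N2 drops to a single bond. No pair of atoms bonded on the left is parted on the right. The one group that is changed stands directly on C3, an atom whose bonds change, on both sides of the reaction. In the acetyl member it is an acetyl group, bonded through C9, which carries O7. In the ethyl member it is an ethyl group. On the right-hand side this group lies outside the ring.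

A reaction energy is, for both members, the difference between the separate, relaxed molecules of the two sides, left-hand side subtracted from right-hand side; only the level changes; the reaction energies stay electronic and in the gas phase; a difference of 1.0 kcal/mol or less is too close to call; above that, the lower reaction energy is the more negative or less positive one; structures are not part of the comparison: reactants and products are those optimised at B3LYP-D3(BJ)/def2-SVP for both levels.

The acetyl member's reaction energy at B3LYP-D3(BJ)/def2-SVP amounts to -78.8 kcal/mol, the ethyl member's to -94.4 kcal/mol, so that the ethyl member lies 15.6 kcal/mol lower.

At B3LYP-D3(BJ)/def2-TZVP the reaction energy of the acetyl member is -71.8 kcal/mol and that of the ethyl member -86.7 kcal/mol; the difference comes to 14.9 kcal/mol, and the lower value belongs to the ethyl member.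

The difference, the ethyl member's reaction energy less the acetyl member's, is itself a reaction energy: that of a formal exchange, the ethyl member's reaction run forwards and the acetyl member's run backwards.

The shifts from B3LYP-D3(BJ)/def2-SVP to B3LYP-D3(BJ)/def2-TZVP are +7.0 kcal/mol (the acetyl member) and +7.7 kcal/mol (the ethyl member); with its sign, the difference is -15.6 kcal/mol before and -14.9 kcal/mol after the change, 0.7 kcal/mol apart.

For this class the count runs over 545 pairs, which draw on 374 reactions: signs aside, the median is 7.3 kcal/mol for a reaction energy's shift and 0.5 kcal/mol for a difference's change, and 0.9 kcal/mol bounds the change in eight pairs out of ten; a lower member can be named at B3LYP-D3(BJ)/def2-SVP in 468 pairs: at B3LYP-D3(BJ)/def2-TZVP the same member is lower in 448, the other in none, and the call is too close in 20; this pair was itself counted.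

Given a further pair from this class, the difference at B3LYP-D3(BJ)/def2-SVP serves as the estimate at B3LYP-D3(BJ)/def2-TZVP, to within 0.9 kcal/mol eight times out of ten; in 448 of the 468 ranked pairs the lower member stays the same; one reaction energy alone shifts by 7.3 kcal/mol in the median, at least double the 0.5 kcal/mol of a difference; the accuracy of either level is not what these counts test.

Carried over unchanged, this pair's difference would be off by 0.7 kcal/mol, within the 0.9 kcal/mol allowed; the ranking is the same both times: the ethyl member lies lower at B3LYP-D3(BJ)/def2-SVP and at B3LYP-D3(BJ)/def2-TZVP.

How often such an estimate holds was counted on some computed cases of the class; for further cases it may hold less often.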